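`Cl[C:3]#[N+:6][O-:5].O=C1CC[CH:7]=[C:9]1Br`

Start with the ring of five reacting atoms at the saddle point, C3, N6, O5, C9 and C7, and you have every bond that changes in this reaction: `Cl[C:3]#[N+:6][O-:5].O=C1CC[CH:7]=[C:9]1Br>>O=C1CC[C@H:7]2[C:3](Cl)=[N:6][O:5][C@@:9]12Br`. As drawn, from left to right, this step is a 1,3-dipolar cycloaddition of a nitrile oxide to an alkene.

What does each molecule bring? Take the one on the left, `[O-:5][N+:6]#[C:3]Cl`, the nitrile oxide. Its chain runs from chlorine through C3 and N6 to O5. C3 carries the chlorine and a triple bond to N6. N6 carries a formal positive charge, O5 carries a formal negative charge, and O5 is bonded to N6 alone.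

Now the partner, `O=C1CC[CH:7]=[C:9]1Br`. You are looking at a cyclopentenone with bromine on its alkene: a ring of five carbons that holds a ketone carbonyl, two methylene groups and the double bond C7-C9. C7 carries one hydrogen and is bonded to a methylene group. C9 carries the bromine and is bonded to the carbonyl carbon.

Which atom meets which? The labels tell you. C3-C7 forms, joining the carbon of the nitrile oxide to the alkene carbon with the hydrogen. O5-C9 forms, joining the oxygen to the alkene carbon with the bromine. And the multiple bonds? C3-N6 drops to a double bond, and C7-C9 drops to a single bond. O5-N6 is drawn as a single bond on both sides of the arrow.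

The product, `O=C1CC[C@H:7]2[C:3](Cl)=[N:6][O:5][C@@:9]12Br`, has a new ring through C3, N6, O5, C9 and C7, fused to the carbon ring along C7-C9, and it carries no formal charges. C3 now bears chlorine and a double bond to N6, C7 bears its hydrogen and C3, and C9 bears bromine and O5. The drawing fixes the configuration at C7 and at C9.

Counted from the separated molecules; in this class two molecules meet at the saddle point; all at B3LYP-D3(BJ)/def2-SVP, geometries and harmonic frequencies too, as ideal gases at 298.15 K and 1 atm each. From electronic to Gibbs free energy a barrier adds three changes: zero-point energy, thermal enthalpy, and entropy times minus the temperature. 4.3 kcal/mol in electronic energy, 18.7 kcal/mol in free energy: a correction of +14.4 kcal/mol. Two molecules become one unit at the saddle point, so free motion turns into vibration: the entropy term alone comes to +14.4 kcal/mol. Four in five of 1,460 counted reactions of the class show a correction from +11.6 kcal/mol to +14.5 kcal/mol, median +13.2 kcal/mol; here it lies inside that range. What to try on a further reaction of the class: add 13.2 kcal/mol, allow a margin of 1.6 kcal/mol; at least four cases in five stayed inside that. For this reaction the sum is 17.5 kcal/mol, the computed barrier 18.7 kcal/mol: a gap of 1.2 kcal/mol, inside the margin.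

How often such an estimate holds was counted on some computed cases of the class; for further cases it may hold less often.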